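The methoxy member: `CC(C)[C:9]#[N+:4][O-:7].CO[C:2]#[CH:3]>>CO[c:2]1[c:9](C(C)C)[n:4][o:7][cH:3]1`. The methoxymethyl member: `CC(C)[C:9]#[N+:4][O-:7].COC[C:2]#[CH:3]>>COC[c:2]1[c:9](C(C)C)[n:4][o:7][cH:3]1`. As drawn, from left to right, either reaction is a 1,3-dipolar cycloaddition of a nitrile oxide to an alkyne.

Same in the methoxy member and the methoxymethyl member: the nitrile oxide. It carries an isopropyl group on C9, C9 is triple-bonded to N4, N4 has the formal plus charge and O7 the formal minus charge. Same again: the partner is a terminal alkyne, with C2 triple-bonded to C3 and a hydrogen on C3. Two bonds form, and they are the same two in both reactions: C9-C2 and O7-C3. No bond breaks as drawn. C9-N4 and C2-C3, triple bonds in the reactants, are ring bonds in the products.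

The one group that is changed sits on C2, which is a reacting atom, one end of the new bond C9-C2. In the methoxy member the oxygen of the group is bonded directly to C2. In the methoxymethyl member a methylene carbon stands between C2 and that oxygen. Each product is an isoxazole, a ring of five atoms running O7, N4, C9, C2, C3, with the isopropyl group on C9, the changed group on C2 and a hydrogen on C3.

Both members' barriers are counted from the separated molecules; which barrier is the lower is said only for gaps over 1.0 kcal/mol; each structure is the one optimised in the gas phase, and the solvent model is laid on it by a single point; every barrier below is an electronic energy at B3LYP-D3(BJ)/def2-SVP. In the gas phase the barrier is 9.8 kcal/mol for the methoxy member and 7.9 kcal/mol for the methoxymethyl member; the methoxymethyl member's is the lower by 1.9 kcal/mol. The barriers in a conductor-like polarizable continuum model of acetonitrile are 12.8 kcal/mol for the methoxy member and 11.2 kcal/mol for the methoxymethyl member; the gap is 1.6 kcal/mol, and the lower barrier is the methoxymethyl member's. From the gas phase to the conductor-like model of acetonitrile the methoxy member's barrier moves by +3.0 kcal/mol and the methoxymethyl member's by +3.3 kcal/mol; taken as the methoxymethyl member's barrier less the methoxy member's, the gap is -1.9 kcal/mol in the gas phase and -1.6 kcal/mol in the conductor-like model of acetonitrile, a move of 0.3 kcal/mol. With 101 pairs of 82 reactions of this class counted, by size, the median move is 2.0 kcal/mol for a barrier and 0.3 kcal/mol for a gap, and eight gaps of ten move by 0.9 kcal/mol or less; 51 of the pairs have a gap that is called in the gas phase: in the conductor-like model of acetonitrile the order is kept in 43 of these, turned round in none and too close to call in 8; the count holds this pair too. With a further pair of the class in view, the gap in the conductor-like model of acetonitrile is usually found within 0.9 kcal/mol of the gap in the gas phase; a barrier by itself moves by 2.0 kcal/mol in the median, at least twice as far as a gap (0.3 kcal/mol); what is counted is how the change of medium carries through a pair, not the error of the continuum model. For this pair the gap's move is 0.3 kcal/mol: within the 0.9 kcal/mol of eight in ten; the pair's order holds: the methoxymethyl member has the lower barrier in the gas phase and in the conductor-like model of acetonitrile.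

How often such an estimate holds was counted on some computed cases of the class; for further cases it may hold less often.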